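What happens to the barrier when the trifluoromethoxy group on this four-membered ring is swapped for a benzyl group?

Start with the drawings, `O=[C:6]1[CH2:5]/[C:4](=C\OC(F)(F)F)[O:1]1` and `O=[C:6]1[CH2:5]/[C:4](=C\Cc2ccccc2)[O:1]1`. Each has a four-membered ring made of O1, C4, C5 and C6, with a carbonyl oxygen on C6 and a methylene at C5. C4 carries an exocyclic double bond, and the carbon at its outer end holds the varied group: trifluoromethoxy in one member, benzyl in the other. In this step C5-C4 and C6-O1 break, and the ring comes apart into two ketenes: `[CH2:5]=[C:6]=O` from C5 and C6, and a substituted ketene from C4, O1 and the exocyclic carbon. The varied group sits on no ring atom. It hangs on the neighbour of C4, and C4 is one end of the breaking bond C5-C4.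

The forecaster reasoned that negative charge would build up on the exocyclic carbon in the transition state. It thought the three fluorines of the trifluoromethoxy group would stabilise that charge by pulling electron density through the oxygen. It judged the benzyl group to be a mildly donating alkyl substituent that would slightly destabilise the charge. The forecaster assumed that the two reactants would differ little in energy. The forecaster expected the trifluoromethoxy member to have the lower barrier, and it guessed at the size of the gap too.

Energies are given in electronic energy at ωB97M-V/def2-TZVP//B3LYP-D3(BJ)/def2-SVP in the gas phase, unless something else is named, and a barrier is counted from the reactant at its lowest located minimum. The blind forecast that the trifluoromethoxy member would have the lower barrier holds: the barrier in electronic energy above the reactant at its lowest located minimum at ωB97M-V/def2-TZVP//B3LYP-D3(BJ)/def2-SVP in the gas phase for the benzyl member, 50.7 kcal/mol, is higher than that for the trifluoromethoxy member, 44.4 kcal/mol. The size of the gap: the blind forecast of 2.0 kcal/mol for the gap by which the trifluoromethoxy member would lie below the other, both barriers taken in electronic energy above the reactant at its lowest located minimum at ωB97M-V/def2-TZVP//B3LYP-D3(BJ)/def2-SVP in the gas phase, came out 4.3 kcal/mol too small. In the calculation, the barrier in electronic energy above the reactant at its lowest located minimum at ωB97M-V/def2-TZVP//B3LYP-D3(BJ)/def2-SVP in the gas phase of the benzyl member lies 6.3 kcal/mol above that of the trifluoromethoxy member.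

Now look inside the two transition states, one bond at a time. The bond orders are of Wiberg's kind, in the IAO basis, at B3LYP-D3(BJ)/def2-SVP. The varied group hangs beside C4, and the bond to ask about now is C5-C4. C5-C4 at the transition state of the benzyl member, 1.67 Å, is longer than that bond at the transition state of the trifluoromethoxy member, 1.63 Å. Next comes the other ring bond, C6-O1, together with the progress of the two breaking bonds. The two members are about the same in the C6-O1 distance and the mean share of their change in bond order that the two breaking bonds have made, all at the transition state.

Where on the path does each saddle point stand? The transition state is central in both members. Then compare the two ring bonds inside each member. At the transition state of the trifluoromethoxy member, C6-O1 is further along than C5-C4. At the transition state of the benzyl member, C5-C4 is less advanced than C6-O1. How evenly do the two bonds change? The two structures show a synchronicity of 0.47 at the transition state of the trifluoromethoxy member and a synchronicity of 0.52 at the transition state of the benzyl member.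

Where does the step end, once both ketenes have separated? The reaction energy in electronic energy between the separate, relaxed molecules of the two sides at ωB97M-V/def2-TZVP//B3LYP-D3(BJ)/def2-SVP in the gas phase for the trifluoromethoxy member, 35.0 kcal/mol, is higher than that for the benzyl member, 30.1 kcal/mol.

One last comparison of the two barriers is worth your attention. The barrier in electronic energy above the reactant at its lowest located minimum at B3LYP-D3(BJ)/def2-SVP in the gas phase for the benzyl member, 48.9 kcal/mol, is higher than that for the trifluoromethoxy member, 44.1 kcal/mol.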